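How far off was a forecast of this step that had only the drawn molecules to go on?

Let us begin with what the forecaster could see, and what not. It saw the structures, the bonds that change, the level and the medium, and it saw no number of the calculation. Here is the step as drawn: `CC[N+:9]#[C-:1].CO[c:11]1[n:2][n:7][c:3](OC)[n:5][n:4]1>>CC/[N:9]=[C:1]1\[C@@:11]2(OC)[N:2]=[N:7][C@:3]1(OC)[N:5]=[N:4]2`. Partner A is `[C-:1]#[N+:9]CC`, which bears C1 and N9, and partner B is `CO[c:11]1[n:2][n:7][c:3](OC)[n:5][n:4]1`, which bears N2, C3, N4, N5, N7 and C11. The step drawn here, read from left to right, is a [4+1] cycloaddition of an isocyanide to a 1,2,4,5-tetrazine.

Read the drawing slowly. Partner B is a six-membered ring with four nitrogens and two carbons. A methoxy group sits on C11 and another on C3, the two carbons across the ring from each other. Partner A ends in C1, which is bound to N9, and N9 carries the ethyl group. Two bonds form, C1-C11 and C1-C3, so C1 ends up joined to both ring carbons. N4-N5 rises to a double bond, and so does N7-N2. C11-N4, C11-N2, N5-C3 and C3-N7 each drop to a single bond, and C1-N9 drops from a triple to a double bond. The product keeps N9 on C1 as an imine nitrogen.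

The forecaster pictured C1 as a carbon much like a carbene, with a lone pair and an empty orbital. It reasoned that the ring would accept the lone pair into its low-lying empty orbital. It reasoned that the methoxy groups on the reacting carbons should raise that orbital and make the ring a poorer acceptor. The forecaster thought the nitrogen pairs would still keep the ring electrophilic. It reasoned that bringing two molecules together would add an entropic cost. From these points the forecaster inferred one value for the free-energy barrier. The forecaster expected nearly equal bonds because the two ring carbons were alike in substitution. It expected a small asymmetry from the bent isocyanide substituent. The forecaster argued that both forming bonds should stay long at the saddle point. The forecaster concluded that the transition state would lie in the middle of the path.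

Take the height of the climb now. Here the level is M06-2X/def2-TZVP//B3LYP-D3(BJ)/def2-SVP in the gas phase, energies are told in free energy (harmonic, 1 atm) and a barrier is measured from the separated molecules, save where something else is named. On the geometries optimised at B3LYP-D3(BJ)/def2-SVP, the saddle point's and those of the minima on both sides, the barrier in free energy (harmonic, 1 atm) above the separated molecules in the gas phase comes to 29.9 kcal/mol at B3LYP-D3(BJ)/def2-SVP, 32.7 kcal/mol at ωB97X-D/6-311+G(d,p), 31.3 kcal/mol at ωB97X-D/def2-SVP, 34.8 kcal/mol at ωB97X-D/def2-TZVP and 34.6 kcal/mol at M06-2X/def2-TZVP. The blind forecast of 27.0 kcal/mol for the barrier in free energy (harmonic, 1 atm) above the separated molecules at M06-2X/def2-TZVP//B3LYP-D3(BJ)/def2-SVP in the gas phase turned out 7.6 kcal/mol too low. For the whole step, the calculation has a reaction energy of 21.7 kcal/mol between the separate, relaxed molecules of the two sides, in free energy (harmonic, 1 atm) at M06-2X/def2-TZVP//B3LYP-D3(BJ)/def2-SVP in the gas phase.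

Now the saddle point itself. The optimised structure has C1-C11 measuring 2.01 Å at the transition state. The forecast of 2.23 Å for C1-C11 turned out 0.22 Å too long. The other new bond shows C1-C3 measuring 1.92 Å. The forecast of 2.28 Å for C1-C3 turned out 0.36 Å too long. C1-C3 at the transition state, 1.92 Å, is shorter than C1-C11, 2.01 Å. For scale, the path ends with C1-C11 measuring 1.59 Å at the product end of the path and C1-C3 measuring 1.59 Å.

How far have the bonds come by then? By bond order is meant the Wiberg bond order in the IAO basis, by charge the IAO charge, at B3LYP-D3(BJ)/def2-SVP. The two new bonds carry a bond order of 0.39 for C1-C11 at the transition state and a bond order of 0.44 for C1-C3. The nitrogen-nitrogen bonds of the ring stand at a bond order of 1.56 for N4-N5 and a bond order of 1.64 for N7-N2. Around C11 the ring has a bond order of 1.17 for C11-N4 and a bond order of 1.13 for C11-N2. Around C3 it has a bond order of 1.15 for N5-C3 and a bond order of 1.12 for C3-N7. Partner A's own bond shows a bond order of 2.44 for C1-N9.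

Charge moves between the partners as well. Partner A has given up 0.20 e of charge at the transition state, and partner B has taken up 0.20 e of charge at the transition state. On C1 the calculation has -0.13 e on C1 at the reactant end of the path, and then 0.08 e on C1 at the transition state.

Along the path the bonds change in one stage. C1-C11 stands at 47% of its change in bond order at the transition state, and C1-C3 stands at 54% of its change in bond order. On average the two forming bonds stand at 51% of their change in bond order. The blind forecast that the transition state would be central holds: the saddle point is central.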